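A: At the reactant end of the path stands the anion `C[C:5](=O)[O:9][N-:2][C:6](=[O:8])[c:4]1ccco1`. N2 carries the negative charge. It is bonded to C6 of a carbonyl group and to O9, and O9 is bonded in turn to C5 of an acetyl group. C6 holds O8 and is joined to C4, a carbon of a five-membered ring with one oxygen in it.

B: And the other side? Give me the whole step as drawn.

A: Drawn with labels, the step is `C[C:5](=O)[O:9][N-:2][C:6](=[O:8])[c:4]1ccco1>>C[C:5](=O)[O-:9].c1co[c:4]([N:2]=[C:6]=[O:8])c1`. The step drawn here, read from left to right, is a Lossen rearrangement of an O-acyl hydroxamate anion to an isocyanate and a carboxylate ion.

B: Then count the bonds. What must change, going by the drawing?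

A: One bond forms, C4-N2, and two break, C4-C6 and N2-O9. C6-N2 rises to a double bond. On the right stand the carboxylate ion `C[C:5](=O)[O-:9]` and the isocyanate `[O:8]=[C:6]=[N:2][c:4]1ccco1`, in which N2 is bonded to the ring carbon C4 and C6 lies between N2 and O8. O9 stays on C5 and is part of the carboxylate ion.

B: So C4 goes over from C6 to N2 in the same step that parts N2 from O9. What do the numbers along the path stand on?

A: The level is B3LYP-D3(BJ)/ma-def2-SVP (with p functions on hydrogen) in a conductor-like polarizable continuum model of water and the energies are given in electronic energy, unless something else is named; a barrier is counted from the minimum at the reactant end of the path; the geometries were optimised in that medium too. By bond order is meant the Wiberg bond order in the IAO basis, by charge the IAO charge.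

B: Take N2 with C4 and O9. Where do these atoms stand on the climb?

A: On the computed path, at 2% of the stretch of the path in which the bonds change the electronic energy at B3LYP-D3(BJ)/ma-def2-SVP (with p functions on hydrogen) in a conductor-like polarizable continuum model of water is 9.0 kcal/mol above the minimum at the reactant end of the path, with C4-N2 at 2.28 Å (bond order 0.04), C4-C6 at 1.53 Å (0.92), N2-O9 at 1.55 Å (0.85).

B: Where does the transition state lie?

A: In the calculation, the transition state comes at 38% of the stretch of the path in which the bonds change. The three forming and breaking bonds have made 43% of their change in bond order at the transition state, on average: by that measure (under 40% early, over 60% late) it is central; where it lies on the way, in per cent of the stretch, is another measure.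

B: How high does it stand?

A: The computed climb comes out as a barrier in electronic energy above the minimum at the reactant end of the path at B3LYP-D3(BJ)/ma-def2-SVP (with p functions on hydrogen) in a conductor-like polarizable continuum model of water that comes to 26.4 kcal/mol. Right beside it stands a barrier in electronic energy above the minimum at the reactant end of the path at ωB97M-V/def2-TZVP//B3LYP-D3(BJ)/ma-def2-SVP (with p functions on hydrogen) in a conductor-like polarizable continuum model of water that comes to 31.2 kcal/mol.

B: Do the three bonds change together or one after the other?

A: Along the path N2-O9 changes before C4-N2, and along the path N2-O9 changes before C4-C6. The path has a single stage.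

B: Where has C4-C6 got to at the close of the stretch?

A: In the calculation, at 98% of the stretch of the path in which the bonds change the electronic energy at B3LYP-D3(BJ)/ma-def2-SVP (with p functions on hydrogen) in a conductor-like polarizable continuum model of water is 12.4 kcal/mol below the minimum at the reactant end of the path, with C4-N2 at 1.40 Å (bond order 0.99), C4-C6 at 2.10 Å (0.06), N2-O9 at 2.64 Å (0.01). The point at 98% of that stretch is not the path's end: its energy stands 20.2 kcal/mol above the minimum at the product end of the path. The step has a reaction energy of -32.6 kcal/mol in electronic energy between the minima at the two ends of the path at B3LYP-D3(BJ)/ma-def2-SVP (with p functions on hydrogen) in a conductor-like polarizable continuum model of water.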